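`CC[C:2](=[CH2:8])[CH2:3][Se@:7](C)=[O:9]`

Start with the drawing. C2 carries an ethyl group and stands between two methylene carbons, C8 by a double bond and C3 by a single bond. C3 is the methylene end tied to selenium. Se7 holds a methyl group and a doubly bonded oxygen, O9. The reaction as drawn: `CC[C:2](=[CH2:8])[CH2:3][Se@:7](C)=[O:9]>>CC[C:2]([CH2:8][O:9][Se:7]C)=[CH2:3]`

Reading across the arrow, C8-O9 forms and C3-Se7 breaks. C2-C3 rises to a double bond, while C8-C2 and Se7-O9 each drop to a single bond. The ethyl group stays on C2 and the methyl group stays on Se7. The step drawn here, read from left to right, is a [2,3]-sigmatropic rearrangement of an allylic sulfoxide or selenoxide (the Mislow-Evans type).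

The saddle point and the minima on both sides were optimised at B3LYP-D3(BJ)/def2-SVP in gas phase. At the saddle point the reacting atoms form a ring of five atoms: C8, C2, C3, Se7 and O9. Every other level in these notes is a single point on those geometries. So, the open questions. How high is the barrier? Where does the product lie relative to the reactant? And how far does each number differ from level to level?

What follows is electronic energy at B3LYP-D3(BJ)/def2-SVP in the gas phase, with each barrier counted from the reactant at its lowest located minimum, wherever nothing else is named. For the climb to the saddle point, the calculation finds an 11.8 kcal/mol barrier at B3LYP-D3(BJ)/def2-SVP in the gas phase, in electronic energy, above the reactant at its lowest located minimum. The whole step comes with a -16.4 kcal/mol reaction energy at B3LYP-D3(BJ)/def2-SVP in the gas phase, in electronic energy, between the reactant and the product, each at its lowest located minimum. These two numbers are my reference for the rest.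

Now the single points, beginning with the pair that have one basis set in common. The first of the pair gives a 12.6 kcal/mol barrier at B3LYP/6-31G(d)//B3LYP-D3(BJ)/def2-SVP in the gas phase, in electronic energy, above the reactant at its lowest located minimum. On the same geometries the whole step comes with a -18.5 kcal/mol reaction energy at B3LYP/6-31G(d)//B3LYP-D3(BJ)/def2-SVP in the gas phase, in electronic energy, between the reactant and the product, each at its lowest located minimum. With B3LYP-D3(BJ)/def2-SVP as the reference, B3LYP/6-31G(d)//B3LYP-D3(BJ)/def2-SVP moves the barrier, counted from the reactant at its lowest located minimum, by no more than 0.8 kcal/mol, in electronic energy in the gas phase: the two values count as about the same.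

Its partner comes out at a 12.0 kcal/mol barrier at B3LYP-D3(BJ)/6-31G(d)//B3LYP-D3(BJ)/def2-SVP in the gas phase, in electronic energy, above the reactant at its lowest located minimum. For the product end, note a -15.7 kcal/mol reaction energy at B3LYP-D3(BJ)/6-31G(d)//B3LYP-D3(BJ)/def2-SVP in the gas phase, in electronic energy, between the reactant and the product, each at its lowest located minimum. With B3LYP-D3(BJ)/def2-SVP as the reference, B3LYP-D3(BJ)/6-31G(d)//B3LYP-D3(BJ)/def2-SVP moves the barrier, counted from the reactant at its lowest located minimum, by no more than 0.2 kcal/mol, in electronic energy in the gas phase: the two values count as about the same.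

Next, another basis set under the functional of the geometry's own level. On those geometries the calculation gives a 14.2 kcal/mol barrier at B3LYP-D3(BJ)/def2-TZVP//B3LYP-D3(BJ)/def2-SVP in the gas phase, in electronic energy, above the reactant at its lowest located minimum. The whole step then stands at a -10.2 kcal/mol reaction energy at B3LYP-D3(BJ)/def2-TZVP//B3LYP-D3(BJ)/def2-SVP in the gas phase, in electronic energy, between the reactant and the product, each at its lowest located minimum. With B3LYP-D3(BJ)/def2-SVP as the reference, B3LYP-D3(BJ)/def2-TZVP//B3LYP-D3(BJ)/def2-SVP gives a barrier, counted from the reactant at its lowest located minimum, that is 2.4 kcal/mol higher, in electronic energy in the gas phase.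

Two other functionals remain. The one on the basis set of the pair above yields a 17.2 kcal/mol barrier at M06-2X/6-31G(d)//B3LYP-D3(BJ)/def2-SVP in the gas phase, in electronic energy, above the reactant at its lowest located minimum. Write beside it a -20.8 kcal/mol reaction energy at M06-2X/6-31G(d)//B3LYP-D3(BJ)/def2-SVP in the gas phase, in electronic energy, between the reactant and the product, each at its lowest located minimum. With B3LYP-D3(BJ)/def2-SVP as the reference, M06-2X/6-31G(d)//B3LYP-D3(BJ)/def2-SVP gives a barrier, counted from the reactant at its lowest located minimum, that is 5.4 kcal/mol higher, in electronic energy in the gas phase.

The last one uses the basis set of the geometry's own level, and on those geometries it delivers a 14.9 kcal/mol barrier at PBE0-D3(BJ)/def2-SVP//B3LYP-D3(BJ)/def2-SVP in the gas phase, in electronic energy, above the reactant at its lowest located minimum. Its entry for the whole step is a -15.7 kcal/mol reaction energy at PBE0-D3(BJ)/def2-SVP//B3LYP-D3(BJ)/def2-SVP in the gas phase, in electronic energy, between the reactant and the product, each at its lowest located minimum. With B3LYP-D3(BJ)/def2-SVP as the reference, PBE0-D3(BJ)/def2-SVP//B3LYP-D3(BJ)/def2-SVP gives a barrier, counted from the reactant at its lowest located minimum, that is 3.1 kcal/mol higher, in electronic energy in the gas phase.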